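Start with the groups on the reacting atoms in `C[C:8](C)=[N+:5]=[N-:2].COC[CH:9]=[C:3](C)C>>COC[C@H:9]1[N:2]=[N:5][C:8](C)(C)[C:3]1(C)C`. On the left, C8 carries two methyl groups and is double-bonded to N5. N5 bears the positive charge as drawn, and N2, at the end of the chain, bears the negative one. On the alkene side, C3 also carries two methyl groups, while C9 carries one hydrogen and a methoxymethyl group. One alkene carbon therefore has no hydrogen on it and the other has one, and the two ends of that double bond are plainly different.

The step drawn here, read from left to right, is a 1,3-dipolar cycloaddition of a diazo compound to an alkene.

Following the labels through the arrow, C8 is joined to C3 and N2 is joined to C9. That puts the two carbons with the methyl pairs side by side in the product, so four methyl groups stand on neighbouring ring carbons. The product is a ring of five atoms, three carbons and two nitrogens, and it carries no formal charges. Two bonds form, C8-C3 and N2-C9. C3-C9 drops to a single bond, and C8-N5 drops to a single bond. N5-N2 is drawn double on both sides of the arrow. C9 keeps its hydrogen and its methoxymethyl group.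

For anyone planning this reaction, the open points are how high the climb is and how the two new bonds get made. Two conventions go first. The charges are IAO charges and the bond orders are of Wiberg's kind, in the IAO basis. For the energies, unless the sentence names something else, read every energy as electronic energy at B3LYP-D3(BJ)/def2-SVP in the gas phase and every barrier as measured from the complex of the two partners.

Now to the path. Watch C8 and C3, and N2 and C9. In the calculation, 4% into the stretch of the path in which the bonds change, the electronic energy at B3LYP-D3(BJ)/def2-SVP in the gas phase stands at 9.3 kcal/mol above the complex of the two partners; C8-C3 is 2.75 Å long (bond order 0.06), N2-C9 is 2.56 Å long (0.06).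

Where does the transition state lie on this stretch? 40% of the stretch of the path in which the bonds change lies before the transition state.

How far have the two forming bonds got at that point? The two forming bonds have made 34% of their change in bond order at the transition state, on average: by that measure (under 40% early, over 60% late) it is early; where it lies on the way, in per cent of the stretch, is another measure.

How high is the climb? For this step the calculation gives a barrier of 18.5 kcal/mol at B3LYP-D3(BJ)/def2-SVP in the gas phase, in electronic energy, above the complex of the two partners. Beside it stands a barrier of 20.7 kcal/mol at ωB97M-V/def2-TZVP//B3LYP-D3(BJ)/def2-SVP in the gas phase, in electronic energy, above the complex of the two partners.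

Do C8-C3 and N2-C9 change together or one after the other? Along the path C8-C3 and N2-C9 change together, and at the transition state, C8-C3 and N2-C9 are about equally far along.

Back to C8 and C3, and to N2 and C9. Next, 50% into the stretch of the path in which the bonds change, the electronic energy at B3LYP-D3(BJ)/def2-SVP in the gas phase stands at 17.1 kcal/mol above the complex of the two partners; C8-C3 is 2.22 Å long (bond order 0.46), N2-C9 is 2.12 Å long (0.44).

The path goes on beyond the point at 50% of that stretch: the energy there is still 42.8 kcal/mol above the minimum at the product end of the path. The step has a -25.7 kcal/mol reaction energy at B3LYP-D3(BJ)/def2-SVP in the gas phase, in electronic energy, between the minima at the two ends of the path. B3LYP-D3(BJ)/def2-SVP puts this step's reaction energy too high: on the same geometries ωB97M-V/def2-TZVP gives -34.8 kcal/mol.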